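`N#C[C:6]([C:3]1=[C:2]([CH3:5])CCC1)=[O:8]>>N#C/[C:6](=[C:3]1\CCC[C:2]1=[CH2:5])[OH:8]`

`Fc1cccc([C:6]([C:3]2=[C:2]([CH3:5])CCC2)=[O:8])c1>>Fc1cccc(/[C:6](=[C:3]2\CCC[C:2]2=[CH2:5])[OH:8])c1`

Read from left to right, both reactions drawn here are of one class: each is a [1,5] sigmatropic shift of hydrogen from a methyl group, cis to the carbonyl group, to the oxygen of an enone or enal, giving a dienol.

One change separates the two structures: the group on C6 is a cyano group in the cyano member and a 3-fluorophenyl group in the 3-fluorophenyl member. Each reactant is built on a five-membered carbon ring with one double bond in it. C2 and C3 are the two ends of that ring double bond. C5 is the methyl carbon on C2, and H5 is one of its hydrogens. C6 is the carbonyl carbon on C3, and O8 is its oxygen.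

The same bonds change in both members. H5-O8 forms and H5-C5 breaks, taking H5 from carbon to oxygen. In the same step, C5-C2 rises to a double bond, C3-C6 rises to a double bond, C2-C3 drops to a single bond and C6-O8 drops to a single bond.

The changed group is bonded directly to C6, so it sits on a reacting atom, one whose bonds to O8 and C3 both change. O8, the atom that takes up H5, is one atom along from C6. In the 3-fluorophenyl member, the fluorine stands further off, on a meta carbon of the phenyl ring.

In each product, the five-membered ring carries two exocyclic double bonds on neighbouring carbons. One ends in a methylene group, the other in the carbon that bears the hydroxyl group and the changed group.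

Either member's barrier starts from the reactant at its lowest located minimum; the kind of energy and the level stay the same throughout: electronic energy, at B3LYP-D3(BJ)/def2-SVP; no lower barrier is named where the two lie within 1.0 kcal/mol; the energies in both media rest on the geometries optimised in the gas phase.

The barriers in the gas phase are 28.1 kcal/mol for the cyano member and 28.1 kcal/mol for the 3-fluorophenyl member: the two are the same to the tenth, too close to call.

The cyano member's barrier stands at 28.4 kcal/mol and the 3-fluorophenyl member's at 29.5 kcal/mol in a conductor-like polarizable continuum model of acetonitrile; between the two lies a gap of 1.1 kcal/mol, the cyano member being the lower.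

Set against the gas phase, the conductor-like model of acetonitrile moves the cyano member's barrier by +0.3 kcal/mol and the 3-fluorophenyl member's by +1.4 kcal/mol; the gap, the 3-fluorophenyl member's barrier less the cyano member's, goes from 0.0 kcal/mol to +1.1 kcal/mol: a move of 1.1 kcal/mol.

Across 148 counted pairs of 120 reactions in this class, a gap moves by 0.2 kcal/mol in the median where a barrier moves by 1.1 kcal/mol (sizes alone), and by 0.4 kcal/mol or less in eight pairs of ten; of the 54 pairs whose gap is called in the gas phase, the order in the conductor-like model of acetonitrile is the same in 44, the reverse in none and too close to call in 10; the class's count takes in this pair too.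

Turning to a further pair of the class, the gap in the conductor-like model of acetonitrile is usually found within 0.4 kcal/mol of the gap in the gas phase; a barrier by itself moves by 1.1 kcal/mol in the median, at least twice as far as a gap (0.2 kcal/mol); these numbers leave aside how near the continuum model comes to the truth.

For this pair the gap's move is 1.1 kcal/mol: beyond the 0.4 kcal/mol that covers eight cases of ten; in the gas phase the two are too close to call; in the conductor-like model of acetonitrile the cyano member has the lower barrier.

How often such an estimate holds was counted on some computed cases of the class; for further cases it may hold less often.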